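The bonds at stake in `COC(=O)[c:4]1c(=O)o[cH:9][cH:7][cH:6]1.C[C:8](Br)=[CH2:1]>>COC(=O)[C@@:4]12C(=O)O[C@@H:9]([CH:7]=[CH:6]1)[C@:8](C)(Br)[CH2:1]2`: C4-C1 and C9-C8 form, C4-C6, C7-C9 and C1-C8 each drop to a single bond, and C6-C7 rises to a double bond.

The step drawn here, read from left to right, is a Diels-Alder reaction of a 2-pyrone with an alkene.

What is the ring of `COC(=O)[c:4]1[cH:6][cH:7][cH:9]oc1=O`? It has six members: from C4 the path runs through the ring carbonyl carbon, the ring oxygen, C9, C7 and C6, and C6 closes back onto C4.

What sits at its reacting atoms? C4 carries a methyl ester group and stands next to the ring carbonyl carbon. C9 carries one hydrogen and is bonded to the ring oxygen. C7 and C6 each carry one hydrogen.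

And the partner, `[CH2:1]=[C:8](C)Br`? Its two alkene carbons have different substituents. C8 bears a bromine atom and a methyl group, and C1 is a methylene end with two hydrogens.

What is new in `COC(=O)[C@:4]12[CH:6]=[CH:7][C@H:9](OC1=O)[C@:8](C)(Br)[CH2:1]2`? An all-carbon ring of six members runs through C4, C1, C8, C9, C7 and C6, and the carbonyl-oxygen link of the pyrone now bridges C4 and C9, which gives a bicyclic skeleton. C4 now bears the ester group, the ring carbonyl carbon, C6 and C1. C9 bears the ring oxygen, one hydrogen, C7 and C8. C8 holds bromine, methyl, C1 and C9, and C1 is a methylene group between C4 and C8.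

Electronic energies in the gas phase, barriers from the separated molecules; both levels on geometries from B3LYP-D3(BJ)/def2-SVP.

The barrier of this step: 23.5 kcal/mol at M06-2X/def2-TZVP; 23.1 kcal/mol at ωB97M-V/def2-TZVP; the move, -0.4 kcal/mol.

The 180 steps of its class computed alike show +0.1 kcal/mol in the median for that change, eight of ten between -0.3 kcal/mol and +0.4 kcal/mol: this step lies under the lower end of that span.

In the median the class hardly moves, by +0.1 kcal/mol: what matters is the allowance; the barrier at ωB97M-V/def2-TZVP of a next step computed alike is estimated by its barrier at M06-2X/def2-TZVP with the class's median added, give or take 0.4 kcal/mol: it held in eight of ten or more of these steps.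

This step's own barriers, 23.5 kcal/mol at M06-2X/def2-TZVP and 23.1 kcal/mol at ωB97M-V/def2-TZVP, differ by 0.4 kcal/mol; the class's median added gives a sum of 23.6 kcal/mol, 0.5 kcal/mol away: outside the allowance; here the barrier at M06-2X/def2-TZVP taken as it is lies nearer than the sum.

This step is one of the 180 steps counted.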